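`CO[C:2](=[CH2:4])[O:9][CH2:8][C:5](c1ccccc1)=[CH2:1]`

Notes on one swapped group, starting from the drawn structures. C2 carries a methoxy group, O9 and the methylene end C4. O9 is joined to C8, C8 to C5, and C5 carries a double bond to the methylene end C1. The phenyl member is `CO[C:2](=[CH2:4])[O:9][CH2:8][C:5](c1ccccc1)=[CH2:1]>>CO[C:2]([CH2:4][CH2:1][C:5](c1ccccc1)=[CH2:8])=[O:9]`, and the chloro member, with the labels on the same atoms, is `CO[C:2]([O:9][CH2:8][C:5](Cl)=[CH2:1])=[CH2:4]>>CO[C:2](=[O:9])[CH2:4][CH2:1][C:5](Cl)=[CH2:8]`.

In both, C4-C1 forms and O9-C8 breaks, and the reacting atoms form a ring of six atoms, boat in shape at the transition state. As drawn, C2-O9 rises to a double bond, C4-C2 drops to a single bond, C8-C5 rises to a double bond and C5-C1 drops to a single bond.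

One thing differs: the group on C5, a phenyl ring in one member and a chlorine in the other. C5 stands on neither the forming nor the breaking bond; it sits next to both, bonded to C1 and to C8.

The forecaster pictured a polarized transition state, with partial negative charge on the oxygen side and partial positive charge on the allyl fragment. The forecaster reasoned that chlorine would withdraw electron density and would destabilize that fragment. The forecaster thought a phenyl ring would be polarizable and mildly donating, and that it would stay conjugated with the double bond on C5 as that bond shifted. The forecaster expected the phenyl member to have the lower barrier, and it guessed a size for the gap.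

Energies are given in electronic energy at ωB97M-V/def2-TZVP//B3LYP-D3(BJ)/def2-SVP in the gas phase and a barrier is counted from the reactant at its lowest located minimum, unless something else is named. On the direction: the blind forecast that the phenyl member would have the lower barrier holds: the barrier in electronic energy above the reactant at its lowest located minimum at ωB97M-V/def2-TZVP//B3LYP-D3(BJ)/def2-SVP in the gas phase for the chloro member, 28.7 kcal/mol, is higher than that for the phenyl member, 26.0 kcal/mol. The blind forecast of 2.0 kcal/mol for the gap by which the phenyl member would lie below the other, both barriers taken in electronic energy above the reactant at its lowest located minimum at ωB97M-V/def2-TZVP//B3LYP-D3(BJ)/def2-SVP in the gas phase, came out 0.7 kcal/mol too small, which counts as a hit. Member against member, the barrier in electronic energy above the reactant at its lowest located minimum at ωB97M-V/def2-TZVP//B3LYP-D3(BJ)/def2-SVP in the gas phase of the phenyl member lies 2.7 kcal/mol below that of the chloro member.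

Now the two transition states. The charges are IAO charges and the bond orders are of Wiberg's kind, in the IAO basis, at B3LYP-D3(BJ)/def2-SVP. The bonds to ask about are O9-C8 and C4-C1, each with an atom bonded to C5. Taking the phenyl member on its own, O9-C8 is further along than C4-C1 at the transition state of the phenyl member. Setting the two members side by side, the two members are about the same in the share of its change in bond order that C4-C1 has made, the share of its change in bond order that O9-C8 has made, the charge on C4, the charge on O9, the charge on C8 and the charge on C1, all at the transition state.

Where on the path does the saddle point stand? The transition state is early in both members. And where does the step end? The reaction energy in electronic energy between the reactant and the product, each at its lowest located minimum at ωB97M-V/def2-TZVP//B3LYP-D3(BJ)/def2-SVP in the gas phase for the chloro member, -37.6 kcal/mol, and that for the phenyl member, -37.5 kcal/mol, are about the same. One more pair of barriers remains: the barrier in electronic energy above the reactant at its lowest located minimum at B3LYP-D3(BJ)/def2-SVP in the gas phase for the chloro member, 23.0 kcal/mol, is higher than that for the phenyl member, 20.8 kcal/mol.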